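`CC[N-:4]/[N+:2](C)=[N:3]/C.N#C[C:9](C#N)=[CH2:6]`

Five atoms form the ring in which the bonds change at the transition state: N4, N2, N3, C9 and C6. The reaction as drawn is `CC[N-:4]/[N+:2](C)=[N:3]/C.N#C[C:9](C#N)=[CH2:6]>>CC[N:4]1[N:2](C)[N:3](C)[C:9](C#N)(C#N)[CH2:6]1`. The step drawn here, read from left to right, is a 1,3-dipolar cycloaddition of an azimine to an alkene.

The azimine is `CC[N-:4]/[N+:2](C)=[N:3]/C`. A chain of three nitrogens runs through it: N4 carries the ethyl group and the formal negative charge, N2 carries a methyl group and the formal positive charge, and N3 carries a methyl group and is drawn with a double bond to N2. The alkene is `[CH2:6]=[C:9](C#N)C#N`: C6 is its methylene end, and C9 bears both cyano groups. The product is `CC[N:4]1[CH2:6][C:9](C#N)(C#N)[N:3](C)[N:2]1C`, drawn with no formal charges. Two bonds form: N3-C9, which joins a chain end to the carbon with the cyano groups, and N4-C6, which joins the other chain end to the methylene end. N3-N2 and C9-C6 drop to single bonds. What the drawing leaves open is the path between these structures.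

Where does the transition state lie on the path? The transition state lies at 22% of the stretch of the path in which the bonds change.

One convention comes in here: the bond orders are of Wiberg's kind, in the IAO basis. How far have the two forming bonds come at that point? The two forming bonds have made 24% of their change in bond order at the transition state, on average: by that measure (under 40% early, over 60% late) it is early; where it lies on the way, in per cent of the stretch, is another measure.

Height is the next matter: what follows is electronic energy at B3LYP-D3(BJ)/def2-SVP in the gas phase, with each barrier counted from the complex of the two partners, wherever nothing else is named. How high does the transition state stand above the complex? The climb comes out as a 1.6 kcal/mol barrier in electronic energy above the complex of the two partners at B3LYP-D3(BJ)/def2-SVP in the gas phase. Beside it stands a 2.7 kcal/mol barrier in electronic energy above the complex of the two partners at ωB97M-V/def2-TZVP//B3LYP-D3(BJ)/def2-SVP in the gas phase.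

Look at the pairs N4 with C6 and N3 with C9: once 22% of the stretch of the path in which the bonds change lies behind, the electronic energy at B3LYP-D3(BJ)/def2-SVP in the gas phase has come to 1.6 kcal/mol above the complex of the two partners; N3-C9 measures 2.58 Å (bond order 0.12), N4-C6 measures 1.95 Å (0.47). Which of N3-C9 and N4-C6 has come further at the transition state? At the transition state, N3-C9 is less advanced than N4-C6.

Do N3-C9 and N4-C6 change together, or one after the other? Along the path N4-C6 changes before N3-C9. In the calculation, N4-C6 reaches half of its change at 27% of the stretch of the path in which the bonds change, and N3-C9 reaches half of its change at 78% of that stretch. The path runs in two stages through a single transition state, with no minimum between them.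

Now N3-C9 is the bond to watch: once 97% of the stretch of the path in which the bonds change lies behind, the electronic energy at B3LYP-D3(BJ)/def2-SVP in the gas phase has come to 11.6 kcal/mol below the complex of the two partners; N3-C9 measures 1.63 Å (bond order 0.83), N4-C6 measures 1.48 Å (0.97). From the point at 97% of that stretch the energy has 5.5 kcal/mol yet to fall to the minimum at the product end of the path. The step has a reaction energy of -17.1 kcal/mol in electronic energy between the minima at the two ends of the path at B3LYP-D3(BJ)/def2-SVP in the gas phase.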